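The forecaster thought at once of a shift around a ring. I follow that thought before I let any number in. The starting molecule is `C[Si](C)(C)/[CH:4]=[CH:2]/[CH2:7][O:8][C:1]#[N:3]`. I read it off as drawn. A trimethylsilyl group sits on C4. C4 is double-bonded to C2. C2 carries the methylene C7. C7 hangs on O8, and O8 bears the cyano carbon C1 with N3 at its end. The product is `C[Si](C)(C)[C@H:4]([CH:2]=[CH2:7])[N:3]=[C:1]=[O:8]`. There N3 is attached to C4, and O8 is the outer atom of the isocyanate group. I commit to the bookkeeping. N3-C4 forms. O8-C7 breaks. The reacting atoms C4, C2, C7, O8, C1 and N3 close a ring of six atoms at the transition state.

Now the reasoning from the structures alone. The forecaster reasoned that the cyanate fragment should leave easily. It reasoned that the cumulated double bonds of the isocyanate should stabilise the product strongly, so the step should release much energy. The silyl group was expected to help the allyl part carry some positive charge, and the forecaster thought that this would take the barrier down slightly. For an easy, energy-releasing step the transition state should come early. The forecaster pictured the carbon-oxygen bond as already stretched beyond its normal length, while the nitrogen-carbon contact should still be long. Those thoughts led the forecaster to guesses for a barrier and for both distances.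

Now I turn to the calculation, geometry before energy. I take the new bond. The optimised saddle point has N3-C4 measuring 2.49 Å at the transition state. On this distance, the forecast of 2.15 Å for N3-C4 is 0.34 Å shorter than the calculated value. For scale, the finished bond appears as N3-C4 measuring 1.45 Å at the product end of the path.

Then the leaving bond. It starts with O8-C7 measuring 1.48 Å at the reactant end of the path. The same bond appears with O8-C7 measuring 2.02 Å at the transition state. The forecast of 1.95 Å for O8-C7 is 0.07 Å shorter than the calculated value and counts as a hit.

Next question: how high is the climb? I fix the convention once: the level is PBE0-D3(BJ)/def2-SVP//B3LYP-D3(BJ)/def2-SVP in the gas phase and the energies are given in electronic energy, unless something else is named; a barrier is counted from the minimum at the reactant end of the path. With that settled, the calculation finds a barrier in electronic energy above the minimum at the reactant end of the path at PBE0-D3(BJ)/def2-SVP//B3LYP-D3(BJ)/def2-SVP in the gas phase that comes to 15.2 kcal/mol. Against that value, the blind forecast of 21.0 kcal/mol for the barrier in electronic energy above the minimum at the reactant end of the path at PBE0-D3(BJ)/def2-SVP//B3LYP-D3(BJ)/def2-SVP in the gas phase lies 5.8 kcal/mol over the calculated value.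

Last question: where on the way does the saddle point stand? I need bond orders for that, and the bond orders are of Wiberg's kind, in the IAO basis and the charges are IAO charges, at B3LYP-D3(BJ)/def2-SVP. I check each bond in turn. N3-C4 has covered 16% of the way to its product bond order at the transition state. O8-C7 has covered 59% of the way to its product bond order. I note the mean as well: on average the two forming and breaking bonds stand at 38% of their change in bond order. As for the position, the blind forecast that the transition state would be early holds: this is an early transition state.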